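Start with what you can read off the drawing, `C[Si](C)(C)O[C-:4]([CH:9]=[CH2:2])[N+:6]#[C:3]C>>C[Si](C)(C)O[C:4]1=[CH:9][CH2:2][C:3](C)=[N:6]1`: a methyl group sits on C3, C2 is the methylene end of a vinyl group, and a trimethylsilyloxy group sits on C4, the carbon that carries that vinyl group. As drawn, from left to right, this step is a 1,5-electrocyclisation of a C-vinyl nitrile ylide.

What is the molecule on the left? It is an open chain that runs from C2 through C9, C4 and N6 to C3, with a formal negative charge on C4 and a formal positive charge on N6. And the molecule on the right? It is a neutral compound with a five-membered ring of four carbons and one nitrogen. You have one molecule on each side.

Which bond is new on the product side? C3-C2 forms and closes the ring. What becomes of the multiple bonds? The double bond C9-C2 drops to a single bond, and C4-C9 rises to a double bond. The carbon-nitrogen triple bond of the left side appears as a carbon-nitrogen double bond on the right. Does any bond break outright? None does: what is gone is one link from each of those two multiple bonds, along with both formal charges.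

The class is one in which one molecule becomes another; geometries, harmonic frequencies and energies are all computed at B3LYP-D3(BJ)/def2-SVP in the gas phase; each reaction energy is the difference between the reactant and the product, each at its lowest located minimum: what the product side has, less what the reactant side has; free energies are for ideal gases at 298.15 K, each species at 1 atm. The correction of this step is +3.2 kcal/mol: its reaction energy is -46.6 kcal/mol in electronic energy and -43.4 kcal/mol in free energy. Zero-point energy and thermal enthalpy give +1.1 kcal/mol of the correction, the entropy term +2.1 kcal/mol. Across all classes, over 14,077 computed steps in which one molecule becomes another (none larger than 26 non-hydrogen atoms), the corrections centre on a median of 0.0 kcal/mol, with four in five between -1.7 kcal/mol and +2.8 kcal/mol; for any such step of a class not counted here the electronic reaction energy stands as the estimate; margin 2.8 kcal/mol. For the 99 steps counted in this class alone the correction has a median of +3.4 kcal/mol and spans +2.6 kcal/mol to +4.0 kcal/mol in four cases of five; this step's own correction lies inside that range. Knowing the class sharpens the estimate: add 3.4 kcal/mol to the electronic reaction energy of a further step to reach the one in free energy, margin 0.8 kcal/mol, as far as that range reaches from the median; both margins are on the correction between the two kinds of energy, neither on the level's own error. Worked on this step, the rule by the count of molecules keeps -46.6 kcal/mol; computed: -43.4 kcal/mol; 3.2 kcal/mol apart, outside the count's margin of 2.8 kcal/mol. With the class known, -46.6 kcal/mol plus 3.4 kcal/mol comes to -43.2 kcal/mol, which leaves 0.2 kcal/mol to the computed -43.4 kcal/mol, inside the class's margin of 0.8 kcal/mol; here the class's rule comes nearer. B3LYP-D3(BJ)/def2-SVP puts this step's electronic reaction energy too high: on the same geometries ωB97M-V/def2-TZVP gives -54.5 kcal/mol.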